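The forecaster thought at once of a ring opening coupled to a proton shift. Let me follow that line before I look at any number.

I read the structures first. Partner A is `[OH:7][N:9]1C[CH2:1]1`, which bears C1, H7, O7 and N9, and partner B is `[H]/[N:6]=[N:4]/N`, which bears N4 and N6. The whole change is `C1[N:9]([OH:7])[CH2:1]1.[H]/[N:6]=[N:4]/N>>N[N:4]([NH2:6])[CH2:1]C[N:9]=[O:7]`. Four bonds are at stake. C1-N4 forms. N6-H7 forms. O7-H7 breaks. C1-N9 breaks. The three-membered ring opens at C1, and the product `N[N:4]([NH2:6])[CH2:1]C[N:9]=[O:7]` carries a nitroso group at the other end of a two-carbon chain. The reacting atoms O7, N9, C1, N4, N6 and H7 close a ring of six atoms at the transition state. That much I can draw.

Now the forecaster's reasoning on the barrier. The forecaster judged the attacking nitrogen to be a weakly basic lone pair. It reasoned that the attacked carbon was an unactivated methylene, so the new carbon-nitrogen bond should get little electronic help. The forecaster argued that the proton shift would ease the departure of the nitrogen-oxygen unit. It reasoned that a medium without solvent would offer nothing to steady separated charge. From these points the forecaster inferred its barrier.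

Next the geometry. The forecaster pictured a displacement at carbon. It expected the breaking ring bond to be stretched beyond a single bond but still partly intact. It expected the proton to sit partway between oxygen and nitrogen, short of a covalent distance to nitrogen. The forecaster concluded that both coordinates would be about midway, so the transition state should be central.

Now the calculation, one item at a time.

I start with the ring bond. The calculation gives a C1-N9 distance of 1.46 Å at the reactant end of the path. At the saddle point it gives a C1-N9 distance of 2.04 Å at the transition state. On this length: the forecast of 2.05 Å for C1-N9 was 0.01 Å too long, which counts as a hit.

Then the proton. The calculation gives an N6-H7 distance of 1.08 Å, against an N6-H7 distance of 1.03 Å at the product end of the path. On this length: the blind forecast of 1.35 Å for N6-H7 at the transition state was 0.27 Å too long. The bond that the proton leaves shows an O7-H7 distance of 1.59 Å. The incoming nitrogen stands off, with a C1-N4 distance of 2.40 Å.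

How far has each bond come? I need a convention here: charges are IAO charges and bond orders are Wiberg bond orders in the IAO basis, at B3LYP-D3(BJ)/def2-SVP. For the proton, N6-H7 has made 76% of its change in bond order at the transition state, and O7-H7 has made 78% of its change in bond order. For the carbon, C1-N9 has made 59% of its change in bond order, and C1-N4 has made 30% of its change in bond order. As for the sequence at carbon, along the path C1-N9 changes before C1-N4. Over the set, on average the four forming and breaking bonds stand at 61% of their change in bond order at the transition state. On the look of the saddle point: the blind forecast that the transition state would be central does not hold: this is a late transition state.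

Which partner pays for this shape? For the energies, the level is M06-2X/def2-TZVP//B3LYP-D3(BJ)/def2-SVP in the gas phase and the energies are given in electronic energy, unless something else is named; a barrier is counted from the separated molecules. The calculation asks for 100.9 kcal/mol of electronic energy to distort partner A into its transition-state shape at B3LYP-D3(BJ)/def2-SVP in the gas phase. For the other molecule it asks for 6.3 kcal/mol of electronic energy to distort partner B into its transition-state shape at B3LYP-D3(BJ)/def2-SVP in the gas phase. Against these costs stands an electronic interaction energy of -74.7 kcal/mol between the two distorted partners at the transition state at B3LYP-D3(BJ)/def2-SVP in the gas phase.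

How high is the climb? One answer from the calculation is a barrier in electronic energy above the separated molecules at B3LYP-D3(BJ)/def2-SVP in the gas phase that comes to 32.6 kcal/mol. The other answer is a barrier in electronic energy above the separated molecules at M06-2X/def2-TZVP//B3LYP-D3(BJ)/def2-SVP in the gas phase that comes to 51.4 kcal/mol. On the barrier: the blind forecast of 30.0 kcal/mol for the barrier in electronic energy above the separated molecules at M06-2X/def2-TZVP//B3LYP-D3(BJ)/def2-SVP in the gas phase was 21.4 kcal/mol too low.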